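`CCC[C:9]1=[C:5](Cl)[CH2:3][S:1](=O)(=O)[CH2:2]1`

C3-S1 and C2-S1 are the two bonds to be broken in `CCC[C:9]1=[C:5](Cl)[CH2:3][S:1](=O)(=O)[CH2:2]1>>CCC[C:9]([C:5](Cl)=[CH2:3])=[CH2:2].O=[S:1]=O`, and no bond between atoms unjoined on the left has to be made. The step drawn here, read from left to right, is a cheletropic loss of sulfur dioxide from a 3-sulfolene to a diene. The reactant is a five-membered ring of one sulfur atom and four carbon atoms. Its sulfur atom, S1, bears two oxygen atoms, each drawn with a double bond, and is joined to the methylene carbons C2 and C3. C2 is bonded to C9 and C3 to C5, while C9 and C5 share the double bond of the ring. C9 carries a propyl chain, and C5 carries a chlorine atom. The product side holds two separate molecules. One is sulfur dioxide, which consists of S1 and its two oxygen atoms and has no bond to carbon. The other is an open-chain diene whose four-carbon backbone runs C2, C9, C5, C3, with C2 and C3 as its two methylene ends. C3-C5 rises to a double bond, C9-C2 rises to a double bond, and C5-C9 drops to a single bond. The energies are electronic, in the gas phase; by reaction energy is meant the difference between the separate, relaxed molecules of the two sides; the geometries come from B3LYP-D3(BJ)/def2-SVP and stay the same at both levels. From B3LYP-D3(BJ)/def2-SVP to B3LYP-D3(BJ)/def2-TZVP this step's reaction energy goes from 11.1 kcal/mol to 15.2 kcal/mol; that is a shift of +4.1 kcal/mol. In this class, with 493 steps counted, the shift has its median at +4.1 kcal/mol; +2.3 kcal/mol to +5.6 kcal/mol holds eight of ten; among those counted, this step lies inside that span. For a further step in this class, add 4.1 kcal/mol to its reaction energy at B3LYP-D3(BJ)/def2-SVP to estimate the one at B3LYP-D3(BJ)/def2-TZVP; 1.8 kcal/mol is the margin, that span's farthest reach from its median; the margin tells how well the one level can stand in for the other in this class, not how accurate either is. On this step 11.1 kcal/mol plus 4.1 kcal/mol gives 15.2 kcal/mol, which is the value computed at B3LYP-D3(BJ)/def2-TZVP to the tenth.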